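Which bonds have to be made and broken in `O=C1CC[N+:3](=[CH2:5])[N-:2]1.C[Si](C)(C)[C:8]#[CH:7]>>C[Si](C)(C)[C:8]1=[CH:7][N:2]2C(=O)CC[N:3]2[CH2:5]1`?

Two bonds have to be made, C5-C8 and N2-C7. As drawn, from left to right, this step is a 1,3-dipolar cycloaddition of an azomethine imine to an alkyne.

The left-hand side holds two molecules. The first, `[CH2:5]=[N+:3]1CCC(=O)[N-:2]1`, is a five-membered ring of N2, N3, two methylene carbons and a carbonyl carbon. N2 bears the formal negative charge and stands between N3 and the carbonyl carbon. N3 bears the formal positive charge and carries C5, a methylene end outside the ring, by a double bond. The second molecule, `[CH:7]#[C:8][Si](C)(C)C`, is a terminal alkyne: C7 carries one hydrogen, and C8 carries the trimethylsilyl group.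

The right-hand side holds one molecule, `C[Si](C)(C)[C:8]1=[CH:7][N:2]2C(=O)CC[N:3]2[CH2:5]1`, with no formal charge. C5-C8 joins the methylene end to the carbon with the trimethylsilyl group, and N2-C7 joins the negatively charged nitrogen to the carbon with the hydrogen. A second five-membered ring closes through C5, C8, C7, N2 and N3, and the two rings share both nitrogens. No atom leaves a partner, so nothing is broken outright. C5-N3 drops to a single bond, and C8-C7, triple on the left, is a double bond on the right.

The geometries come from B3LYP-D3(BJ)/def2-SVP and stay the same at both levels; by reaction energy is meant the difference between the separate, relaxed molecules of the two sides; all energies are electronic energies in the gas phase. The reaction energy of this step is -48.3 kcal/mol at B3LYP/def2-SVP, -56.1 kcal/mol at B3LYP-D3(BJ)/def2-SVP: a shift of -7.8 kcal/mol. Over 137 counted steps of this class, the same change of level shifts the reaction energy by -7.9 kcal/mol in the median, by -9.4 kcal/mol to -6.8 kcal/mol in eight of ten; this step, one of those counted, lies inside that span. As to a further step of the class, its reaction energy at B3LYP/def2-SVP less 7.9 kcal/mol stands for the one at B3LYP-D3(BJ)/def2-SVP, allowing 1.5 kcal/mol, that span's farthest reach from its median; that margin is on the change of level alone. Worked on this step, -48.3 kcal/mol less 7.9 kcal/mol makes -56.2 kcal/mol; the calculation at B3LYP-D3(BJ)/def2-SVP has -56.1 kcal/mol; the two values lie 0.1 kcal/mol apart, inside the margin. On the same geometries the more reliable ωB97M-V/def2-TZVP gives this step a reaction energy of -53.1 kcal/mol.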